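What bonds change in the step `CS/[CH:3]=[CH:4]/[C:6](C)=[CH2:9].N#C[C:1]#[CH:5]>>CS[C@@H:3]1[CH:4]=[C:6](C)[CH2:9][CH:5]=[C:1]1C#N`, and how high is its barrier?

The diene `[CH2:9]=[C:6](C)/[CH:4]=[CH:3]/SC` carries a methylthio group on its terminal carbon C3, which also holds one hydrogen. The neighbouring carbon C4 holds one hydrogen. At the other terminus stands C9, a methylene end, and next to it C6 carries a methyl group. The two drawn double bonds of the diene are C4-C3 and C9-C6, and the single bond C6-C4 links them. The two termini of the diene therefore differ: C3 bears the sulfur group, and C9 bears two hydrogens. The alkyne `[CH:5]#[C:1]C#N` has two reacting atoms joined by the triple bond C5-C1. C1 carries the cyano group and C5 carries one hydrogen, so the two ends of the alkyne differ as well. The step drawn here, read from left to right, is a Diels-Alder reaction with an alkyne as the dienophile.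

Two bonds form, and each joins a terminus of the diene to an end of the alkyne. C9-C5 joins the methylene end to the hydrogen-bearing alkyne carbon, and C3-C1 joins the sulfur-bearing carbon to the cyano-bearing carbon. In the same step, C4-C3 drops to a single bond, C9-C6 drops to a single bond, C6-C4 rises to a double bond, and C5-C1 drops to a double bond. At the saddle point, the reacting atoms form a ring of six atoms. The product `CS[C@@H:3]1[CH:4]=[C:6](C)[CH2:9][CH:5]=[C:1]1C#N` holds a new six-membered carbon ring with double bonds at C6-C4 and C5-C1. Its C3 now bears the methylthio group and one hydrogen, and its C9 is a ring methylene.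

Both barriers are electronic energies in the gas phase, counted from the separated molecules, on geometries from B3LYP-D3(BJ)/def2-SVP. This step's barrier is 15.2 kcal/mol at M06-2X/def2-TZVP and 16.7 kcal/mol at ωB97M-V/def2-TZVP: it moves by +1.5 kcal/mol. For that change the class's median is +0.1 kcal/mol over 78 steps computed alike; eight of ten lie between -0.5 kcal/mol and +0.7 kcal/mol; this step lies over the upper end of that span. A small median move, +0.1 kcal/mol: what counts on a next step of this class computed alike is the allowance, 0.6 kcal/mol around the barrier at M06-2X/def2-TZVP with the median added: it held in eight of ten or more of these steps. For this step the sum did not come within the allowance: 15.3 kcal/mol, 1.4 kcal/mol from its barrier at ωB97M-V/def2-TZVP; taken as it is, the barrier at M06-2X/def2-TZVP misses that at ωB97M-V/def2-TZVP by 1.5 kcal/mol; this step is one of the 78 steps counted.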